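`[Ni:4]([CH2:5][CH2:6]c1sc(-c2cc(cc(n2)-c2ccco2)-c2cocc2)cc1)(<-[P:1](C(C)C)(C(C)C)C(C)C)[Cl:2]`

A: Which organic partner sits on the metal here, and where is it bound?

B: An ethyl chain, bonded to Ni4 through C5, with a thiophene ring on C6; that ring carries a pyridine ring, which holds furan rings. Here is the step: `[Ni:4]([CH2:5][CH2:6]c1sc(-c2cc(cc(n2)-c2ccco2)-c2cocc2)cc1)(<-[P:1](C(C)C)(C(C)C)C(C)C)[Cl:2]>>[NiH:4]<-1(<-[P:1](C(C)C)(C(C)C)C(C)C)(<-[CH:6](=[CH2:5]1)c1ccc(s1)-c1cc(cc(n1)-c1ccco1)-c1ccoc1)[Cl:2]`

A: What else does the metal carry?

B: At the start Ni4 bears triisopropylphosphine and chloride. The drawing omits it, but at the start H6 and C6 are already held by Ni4, an agostic contact.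

A: How do I read the marks on the end structure?

B: Arrows in the drawing mark ligand atoms that lend electrons to the metal, and neighbouring carbons with arrows are held side-on as one unit.

A: What kind of step is this?

B: What happens here is the loss of a beta hydrogen from a nickel alkyl to the metal. In the drawing Ni4-H6 forms, and C6-H6 breaks; C6 joins Ni4 as part of the bound alkene.

A: And the method?

B: The neural network potential OrbMol v2 yielded both energies and geometries. All three points were computed with paired spins, as a singlet.

A: What did the forecast rest on?

B: The forecaster was given the drawing, the kind of step, the method and a note on the starting form, but no number. The forecaster saw a tightly held agostic complex, with much of the approach already paid for, and judged that H6 only had to slide from C6 onto Ni4 as C6 swung in. It reasoned that the chloride let the new bond from H6 to Ni4 form strongly, while the phosphine kept the bond to C5 weak and made a poorer partner for the alkene. It took this to put the end roughly level with the start or slightly uphill, rather than strongly downhill. The thiophene ring on C6, it thought, stabilised the growing alkene and slightly weakened C6-H6, while the pyridine and furan rings lay too remote to matter much. The isopropyl groups, in its view, favoured the compact geometry without serious trouble, as the aryl group could turn away. It reckoned that neutral nickel with an agostic start usually had a small barrier, and it placed H6 nearly transferred at the transition state, with Ni4-H6 near a full hydride bond.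

A: What did the calculation find for the geometry?

B: C6-H6 is 1.24 Å at the start, and Ni4-C6 is 2.09 Å at the start. Ni4-C5 goes from 1.89 Å at the start to 2.01 Å in the transition structure. At the transition state C5-C6 stands at 1.40 Å; it is 1.47 Å at the start and 1.36 Å at the end.

A: And the hydrogen on the metal?

B: Ni4-H6 goes from 1.59 Å at the start to 1.44 Å in the transition state and to 1.43 Å at the end. On Ni4-H6 in the transition structure the forecaster gave 1.48 Å, which is 0.04 Å too long. No length is given for C6-H6 at the saddle, where the method is less certain.

A: What about the other ligands?

B: Ni4-P1 reads 2.20 Å in the transition state, against 2.26 Å at the start and 2.16 Å at the end. Ni4-Cl2 comes to 2.21 Å at the transition state, against 2.17 Å at the start and 2.24 Å at the end. On Ni4, C5 lies opposite P1 at the start and the former H6 opposite Cl2 at the end, and no rearranged form was examined.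

A: And the energies?

B: OrbMol v2 approximates ωB97M-V/def2-TZVPD, and a small network trained at that level on similar steps corrected its electronic energies. Zero-point energy is missing from the electronic energies, and a hydrogen moves in this step. Barriers are counted from the starting minimum, as gas-phase electronic energy. The step has a 2.2 kcal/mol barrier. One initial conformer lies behind the barrier. The guess of 6.0 kcal/mol for the barrier was 3.8 kcal/mol too high. The end lies at 0.8 kcal/mol against the start, which counts as level.

A: How firm is that picture?

B: In one direction, forward or back, the barrier is near the error of the method. The reverse barrier falls below one kcal/mol once zero-point energy is added. Only this step of the cycle was computed.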